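Read the drawing: `O=[N+]([O-])c1ccc(/[CH:4]=[S+:3]/[O-:5])cc1.FC(F)(F)[C:2]#[CH:9]>>O=[N+]([O-])c1ccc([C@H:4]2[S:3][O:5][C:2](C(F)(F)F)=[CH:9]2)cc1`. C4 carries a hydrogen and a benzene ring with a nitro group para to it; it is doubly bonded to S3, which bears the positive formal charge and is joined to O5, which bears the negative one. In the alkyne, C2 carries the trifluoromethyl group and C9 a hydrogen. Two bonds form, C4-C9 and O5-C2, and a ring of five atoms closes through C4, S3, O5, C2 and C9. C4-S3 drops to a single bond, and C9-C2, drawn triple on the left, is drawn double on the right.

As drawn, from left to right, this step is a 1,3-dipolar cycloaddition of a sulfine (a thiocarbonyl oxide) to an alkyne.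

How high is the barrier of this step? And what does a quoted number for it depend on: which kind of energy, and which starting point?

For the plain case, unless something else is named, an energy here is an electronic energy at ωB97M-V/def2-TZVP on geometries from B3LYP-D3(BJ)/def2-SVP in the gas phase, and a barrier is counted from the separated molecules. The calculation finds a 17.7 kcal/mol barrier in electronic energy above the separated molecules at ωB97M-V/def2-TZVP//B3LYP-D3(BJ)/def2-SVP in the gas phase for the saddle point.

What happens as the kind of energy changes? Zero-point energy comes next, with an 18.5 kcal/mol barrier in electronic energy with zero-point energy above the separated molecules at ωB97M-V/def2-TZVP//B3LYP-D3(BJ)/def2-SVP in the gas phase. Enthalpy brings an 18.1 kcal/mol barrier in enthalpy above the separated molecules at ωB97M-V/def2-TZVP//B3LYP-D3(BJ)/def2-SVP in the gas phase.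

Free energy is the next kind, and its harmonic form brings a 30.9 kcal/mol barrier in free energy (harmonic, 1 atm) above the separated molecules at ωB97M-V/def2-TZVP//B3LYP-D3(BJ)/def2-SVP in the gas phase. Going from electronic energy to free energy (harmonic, 1 atm) at B3LYP-D3(BJ)/def2-SVP in the gas phase raises the barrier, counted from the separated molecules, by 13.2 kcal/mol. Treating the low modes after Grimme brings a 32.0 kcal/mol barrier in free energy (low modes after Grimme, 1 atm) above the separated molecules at ωB97M-V/def2-TZVP//B3LYP-D3(BJ)/def2-SVP in the gas phase.

The standard state of a free energy names the pressure or concentration at which each species is taken, and for dissolved molecules it is a fixed concentration. With that reference, the harmonic form brings a 29.0 kcal/mol barrier in free energy (harmonic, 1 M) above the separated molecules at ωB97M-V/def2-TZVP//B3LYP-D3(BJ)/def2-SVP in the gas phase, and the low-mode form brings a 30.1 kcal/mol barrier in free energy (low modes after Grimme, 1 M) above the separated molecules at ωB97M-V/def2-TZVP//B3LYP-D3(BJ)/def2-SVP in the gas phase.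

From where is the barrier counted? The two partners also form a complex, a minimum at the reactant end of the path and a starting point of its own. That zero brings a 20.1 kcal/mol barrier in electronic energy above the complex of the two partners at ωB97M-V/def2-TZVP//B3LYP-D3(BJ)/def2-SVP in the gas phase. The free energy from the same zero comes to a 24.0 kcal/mol barrier in free energy (harmonic, 1 atm) above the complex of the two partners at ωB97M-V/def2-TZVP//B3LYP-D3(BJ)/def2-SVP in the gas phase. Counted from the complex of the two partners the barrier in electronic energy at B3LYP-D3(BJ)/def2-SVP in the gas phase is 4.4 kcal/mol higher than counted from the separated molecules. Keep basis-set superposition in mind: with a double-zeta basis, partners that sit close use each other's basis functions, so the complex and the saddle point both come out a few kcal/mol too low relative to the separated molecules.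

Where does the step lead? The step has a -54.1 kcal/mol reaction energy in electronic energy between the minima at the two ends of the path at ωB97M-V/def2-TZVP//B3LYP-D3(BJ)/def2-SVP in the gas phase. The path shows a -61.4 kcal/mol reaction energy in electronic energy between the minima at the two ends of the path at B3LYP-D3(BJ)/def2-SVP in the gas phase.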